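Notes to self on this step. Reactant end of the path: two partners, no bond between them yet, and the whole change as drawn is `C[N-:8][N+:3]#[C:7]c1cccc(C#N)c1.N#CC[N:4]=[CH2:5]>>C[N:8]1[N:3]=[C:7](c2cccc(C#N)c2)[N:4](CC#N)[CH2:5]1`.

Read the left molecule atom by atom. N8 carries the methyl group and the formal negative charge. N3 carries the formal positive charge and sits between N8 and C7, with a triple bond to C7. C7 holds a benzene ring with a cyano group meta to C7. The second molecule is short: N4 is double-bonded to C5, a methylene end, and N4 also carries a cyanomethyl group.

The step drawn here, read from left to right, is a 1,3-dipolar cycloaddition of a nitrile imine to an imine.

Now the right side of the drawing. C7 is joined to N4 and N8 is joined to C5, so two bonds form, C7-N4 and N8-C5, and a ring closes. That ring has five members: N8, N3, C7, N4 and C5. N4-C5 drops to a single bond. C7-N3 is drawn triple on the left and double on the right. N8-N3 is drawn single on both sides, and the formal charges on N8 and N3 are gone from the drawn product. Both cyano groups stand outside the ring and are drawn alike on both sides. C7 keeps its benzene ring, N8 its methyl group and N4 its cyanomethyl group.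

Now to the path itself. Unless something else is named, an energy here is an electronic energy at B3LYP-D3(BJ)/def2-SVP in the gas phase and a barrier is counted from the complex of the two partners. Bond orders are Wiberg bond orders in the IAO basis.

The two distances to watch are C7-N4 and N8-C5. In the calculation, the point at 1% of the stretch of the path in which the bonds change has an electronic energy at B3LYP-D3(BJ)/def2-SVP in the gas phase of 2.0 kcal/mol above the complex of the two partners, with 2.64 Å for C7-N4 (bond order 0.05), 2.64 Å for N8-C5 (0.08).

How high is the barrier? The climb comes out as a 5.0 kcal/mol barrier at B3LYP-D3(BJ)/def2-SVP in the gas phase, in electronic energy, above the complex of the two partners. Beside it stands a 6.4 kcal/mol barrier at ωB97M-V/def2-TZVP//B3LYP-D3(BJ)/def2-SVP in the gas phase, in electronic energy, above the complex of the two partners.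

Where does the transition state lie? The transition state lies at 33% of the stretch of the path in which the bonds change.

Is that transition state early or late? Early or late is judged here by the bond orders: on average the two forming bonds have come 22% of their way at the transition state (early under 40%, late over 60%), which makes it early; the place on the way, in per cent of the stretch, is a second measure. The path has a single stage.

Back to the distances C7-N4 and N8-C5, past the transition state. The point at 74% of the stretch of the path in which the bonds change has an electronic energy at B3LYP-D3(BJ)/def2-SVP in the gas phase of 22.2 kcal/mol below the complex of the two partners, with 1.58 Å for C7-N4 (bond order 0.90), 1.89 Å for N8-C5 (0.70).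

The path goes on beyond the point at 74% of that stretch: the energy there is still 30.1 kcal/mol above the minimum at the product end of the path. The calculation gives a -52.3 kcal/mol reaction energy at B3LYP-D3(BJ)/def2-SVP in the gas phase, in electronic energy, between the minima at the two ends of the path.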